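Look at the groups on and next to the reacting atoms in this reaction as drawn: `COC(=O)[C:4]1=[C:6](OC(C)=O)[CH2:5][S:3](=O)(=O)[CH2:2]1>>COC(=O)[C:4]([C:6](OC(C)=O)=[CH2:5])=[CH2:2].O=[S:3]=O`. As drawn, from left to right, this step is a cheletropic loss of sulfur dioxide from a 3-sulfolene to a diene.

Start at the sulfur. What does S3 carry? It has two oxygen atoms, each on a double bond, and two carbon neighbours, the methylene carbons C2 and C5. These three atoms belong to a five-membered ring, which C4 and C6 complete: C2 is bonded to C4, C5 is bonded to C6, and C4 and C6 share the double bond of the ring. What stands on those two alkene carbons? You find a methyl ester group on C4, attached through its carbonyl carbon, and an acetoxy group on C6, attached through its oxygen.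

Now read the right-hand side. How many molecules stand there? You count two. One is the open-chain diene `[CH2:5]=[C:6](OC(C)=O)[C:4](=[CH2:2])C(=O)OC`, its four-carbon backbone running C2, C4, C6, C5, with methylene ends at C2 and C5, the ester group on C4 and the acetoxy group on C6. The other is sulfur dioxide, `O=[S:3]=O`, made up of S3 and its two oxygen atoms.

Which bonds are gone? C2-S3 and C5-S3 break, and the five-membered ring is gone with them. Which bonds are new? No two atoms that were apart in the reactant become bonded. The new double bonds lie on existing carbon links: C5-C6 rises to a double bond and C4-C2 rises to a double bond, while C6-C4 drops to a single bond.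

A reaction energy is the difference between the separate, relaxed molecules of the two sides; only the level of the energy changes: the geometries are those of B3LYP-D3(BJ)/def2-SVP; the energies are electronic, in the gas phase. The reaction energy of this step is 10.2 kcal/mol at B3LYP-D3(BJ)/def2-SVP, 15.9 kcal/mol at B3LYP-D3(BJ)/def2-TZVP: a shift of +5.7 kcal/mol. For this class (493 counted steps), the median shift is +4.1 kcal/mol and eight of ten fall between +2.3 kcal/mol and +5.6 kcal/mol; this step is among those counted and lies over that span. On a further step of the class, the class's rule gives its reaction energy at B3LYP-D3(BJ)/def2-TZVP as the one at B3LYP-D3(BJ)/def2-SVP plus 4.1 kcal/mol, with a margin of 1.8 kcal/mol, that span's farthest reach from its median; such a margin covers the move from one level to the other and says nothing of the error left at the second. On this step: 10.2 kcal/mol plus 4.1 kcal/mol gives 14.3 kcal/mol; the calculation at B3LYP-D3(BJ)/def2-TZVP has 15.9 kcal/mol, 1.6 kcal/mol away, inside the margin; a step beyond the span's end nearer the median can still lie inside the margin, which is the span's longer side.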